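The bonds to be made can be read from the drawing, `Br/[CH:7]=[CH:5]/[CH:6]=[CH2:3].c1coc(C[CH:9]=[O:1])c1>>Br[C@H:7]1[CH:5]=[CH:6][CH2:3][C@H:9](Cc2ccco2)[O:1]1`: C3-C9 forms and C7-O1 forms. Nothing is drawn as broken outright; what gives way is double-bond character. C9-O1 drops to a single bond. C3-C6 drops to a single bond, C5-C7 drops to a single bond, and C6-C5 rises to a double bond. C7 keeps its bromine, and C9 keeps the methylene link to the furan ring. The new ring of the product holds O1, C3, C5, C6, C7 and C9, six atoms in all. As drawn, from left to right, this step is a hetero-Diels-Alder reaction of a diene with a heterodienophile. The transition state is exo, with the reacting atoms in a ring of six.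

A careful reader now wants four things settled. How high is the barrier? From where is it counted? What becomes of the figure when the geometries stay and the energy method changes? Where does the step end?

A barrier quoted with no terms attached tells nobody anything, so the terms come next. The level is ωB97M-V/def2-TZVP//B3LYP-D3(BJ)/def2-SVP in the gas phase, the energies are given in electronic energy and a barrier is counted from the separated molecules, unless something else is named. For this saddle point the calculation arrives at a barrier that comes to 23.2 kcal/mol in electronic energy above the separated molecules at ωB97M-V/def2-TZVP//B3LYP-D3(BJ)/def2-SVP in the gas phase.

What else can serve as the zero? The two partners also form a complex, a minimum at the reactant end of the path. From that minimum the same saddle point carries a barrier that comes to 26.1 kcal/mol in electronic energy above the complex of the two partners at ωB97M-V/def2-TZVP//B3LYP-D3(BJ)/def2-SVP in the gas phase.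

How far apart do the two zeros lie at the level that produced the geometries? Counted from the complex of the two partners the barrier in electronic energy at B3LYP-D3(BJ)/def2-SVP in the gas phase is 4.9 kcal/mol higher than counted from the separated molecules. One caution: in a basis of this size each partner borrows the other's basis functions once the two are close, which lowers the complex and the transition state by a few kcal/mol against the separated molecules (basis-set superposition).

So one saddle point has two starting points, and each figure has to travel with its own. The next doubt concerns the energy method, and the test for it is simple: hold every structure fixed and change only the method.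

Keeping the structures of the saddle point and of the minima on both sides as B3LYP-D3(BJ)/def2-SVP gave them, the barrier in electronic energy above the separated molecules in the gas phase is 18.3 kcal/mol at B3LYP-D3(BJ)/def2-SVP, 16.9 kcal/mol at B3LYP-D3(BJ)/6-31G(d), 23.8 kcal/mol at M06-2X/def2-TZVP, 21.7 kcal/mol at ωB97X-D/def2-SVP and 23.2 kcal/mol at ωB97M-V/def2-TZVP. Each of these can also be read as a shift. What does a change of basis alone do, with the functional kept? With B3LYP-D3(BJ)/def2-SVP as the reference, B3LYP-D3(BJ)/6-31G(d)//B3LYP-D3(BJ)/def2-SVP gives a barrier, counted from the separated molecules, that is 1.4 kcal/mol lower, in electronic energy in the gas phase. And a change of functional, with the basis kept? With B3LYP-D3(BJ)/def2-SVP as the reference, ωB97X-D/def2-SVP//B3LYP-D3(BJ)/def2-SVP gives a barrier, counted from the separated molecules, that is 3.4 kcal/mol higher, in electronic energy in the gas phase. What remains is a change of both at once. With B3LYP-D3(BJ)/def2-SVP as the reference, M06-2X/def2-TZVP//B3LYP-D3(BJ)/def2-SVP gives a barrier, counted from the separated molecules, that is 5.5 kcal/mol higher, in electronic energy in the gas phase.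

One question is still open: where does the step lead?

The step has a -31.8 kcal/mol reaction energy in electronic energy between the minima at the two ends of the path at ωB97M-V/def2-TZVP//B3LYP-D3(BJ)/def2-SVP in the gas phase. It also has a -30.2 kcal/mol reaction energy in electronic energy between the minima at the two ends of the path at B3LYP-D3(BJ)/def2-SVP in the gas phase.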